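`CCOc1cc[c:9](-[c:2]2[n:4][o:1][c:8](=O)[o:6]2)cc1>>CCOc1cc[c:9]([N:4]=[C:2]=[O:6])cc1.O=[C:8]=[O:1]`

`O=[N+]([O-])c1ccc(-c2cc[c:9](-[c:2]3[n:4][o:1][c:8](=O)[o:6]3)cc2)cc1>>O=[C:8]=[O:1].O=[N+]([O-])c1ccc(-c2cc[c:9]([N:4]=[C:2]=[O:6])cc2)cc1`

The two reactions shown share their class: either one, taken from left to right as drawn, is a loss of carbon dioxide from a dioxazolone to an isocyanate (the Lossen type).

The ethoxy member and the 4-nitrophenyl member share one reacting core. In each, the left-hand side is a single molecule: a five-membered ring that bears an exocyclic carbonyl oxygen and is carried on a benzene ring. The ring atoms run C2, N4, O1, C8, O6, and O6 is bonded to C2 to complete the ring. C8 carries the carbonyl oxygen, and C2 is bonded to C9 of the benzene ring. In each, the right-hand side holds two molecules: carbon dioxide, built from C8, O1 and the carbonyl oxygen, and an isocyanate, in which the chain N4, C2, O6 is attached to C9 through N4. The same changes apply to both members. C9-N4 is the new bond on the right-hand side. C9-C2, N4-O1 and C8-O6 are gone. C2-O6 rises to a double bond, and O1-C8 rises to a double bond. The one group that is changed is the substituent on the benzene ring para to C9: the ethoxy member has an ethoxy group there, attached through its oxygen, and the 4-nitrophenyl member has a 4-nitrophenyl group, attached through a ring carbon. On the left-hand side this group is para to the C9 that bears C2, and on the right-hand side para to the C9 that bears N4. Two ring carbons lie between the group's point of attachment and C9 on either way round the ring.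

Neither the level nor the medium changes: each number is a reaction energy at B3LYP-D3(BJ)/def2-SVP in the gas phase; both reaction energies are defined alike: the difference between the separate, relaxed molecules of the two sides, with the left-hand side subtracted; a difference of 1.0 kcal/mol or less is too close to call; above that, the lower reaction energy is the more negative or less positive one; neither kind of energy has structures of its own: structures and harmonic frequencies are those of B3LYP-D3(BJ)/def2-SVP; each free energy is that of ideal gases at 1 atm and 298.15 K; where one molecule becomes two, vibration is traded for the free motion of a further molecule, and the entropy so gained puts the reaction energy in free energy below the electronic one.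

Taken in electronic energy, the reaction energy is -39.6 kcal/mol in the ethoxy member's case and -41.6 kcal/mol in the 4-nitrophenyl member's: a difference of 2.0 kcal/mol, and the 4-nitrophenyl member lies lower.

In free energy the reaction energy of the ethoxy member is -54.1 kcal/mol and that of the 4-nitrophenyl member -55.6 kcal/mol: the 4-nitrophenyl member is lower in reaction energy by 1.5 kcal/mol.

The difference, the 4-nitrophenyl member's reaction energy less the ethoxy member's, is what a formal exchange would cost or give: the 4-nitrophenyl member's reaction forwards together with the ethoxy member's backwards.

The step from electronic energy to free energy changes the reaction energy of the ethoxy member by -14.5 kcal/mol and that of the 4-nitrophenyl member by -14.0 kcal/mol; the difference between the two changes by 0.5 kcal/mol, from -2.0 kcal/mol to -1.5 kcal/mol.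

The count for this class covers 269 pairs built from 190 reactions: by size, reaction energies shift by 14.1 kcal/mol in the median and differences change by 0.3 kcal/mol; eight in ten differences change by no more than 0.6 kcal/mol; a lower member is named in electronic energy in 104 pairs; in free energy that member stays lower in 93, gives way in none, and the call is too close in 11; this pair was itself counted for the class.

For one more pair from the class, take the difference as it stands in electronic energy and use that value in free energy: eight pairs out of ten stay within 0.6 kcal/mol; of the 104 ranked pairs the ranking survives in 93; for a single reaction energy the median shift is 14.1 kcal/mol: at least twice a difference's 0.3 kcal/mol; the accuracy of the harmonic treatment is not what these counts test.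

This pair's own difference changes by 0.5 kcal/mol between the two settings, within the rule's 0.6 kcal/mol; the 4-nitrophenyl member stays the lower member, in electronic energy and in free energy.

How often such an estimate holds was counted on some computed cases of the class; for further cases it may hold less often.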